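Question: for the rearrangement `C=[C:7](C)[CH:5]([OH:1])[C:3](C(C)C)=[O:6]>>C=[C:7](C)[C:3](C(C)C)([OH:6])[CH:5]=[O:1]`, follow the changing bonds along the computed path, locate the transition state, and give the barrier.

Start with the structures as drawn. In the reactant `C=[C:7](C)[CH:5]([OH:1])[C:3](C(C)C)=[O:6]`, C5 is a carbon that carries a hydrogen, the hydroxyl oxygen O1, the alkenyl carbon C7 and the carbonyl carbon C3. O1 bears H1. C7 is the inner carbon of an isopropenyl group: it holds a methyl group and a double bond to a terminal methylene. C3 is a ketone carbon, doubly bonded to O6 and also carrying an isopropyl group. In the product `C=[C:7](C)[C:3](C(C)C)([OH:6])[CH:5]=[O:1]`, the isopropenyl group stands on C3, the former H1 stands on O6, and C5 is an aldehyde carbon.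

From this comparison the list of changes can be written down. C3-C7 forms and C5-C7 breaks, so the isopropenyl group moves from one carbon to its neighbour. O6-H1 forms and O1-H1 breaks, so the hydrogen passes from one oxygen to the other. C5-O1 rises to a double bond, and C3-O6 drops to a single bond. The reacting atoms form a ring of six atoms at the transition state.

Three things are open. Where on the path does the transition state lie? Does the hydrogen transfer run alongside the shift of the carbon group, or is there a sequence? How high is the barrier?

Two conventions are needed for the walk along the path. For the energies, unless something else is named, an energy here is an electronic energy at B3LYP-D3(BJ)/def2-SVP in the gas phase, and a barrier is counted from the minimum at the reactant end of the path. For the bonds, the bond orders are of Wiberg's kind, in the IAO basis and the charges are IAO charges.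

Begin at the reactant end and look at the two pairs of distances: H1 between its two oxygens, and C7 between its two carbons. In the calculation, at 1% of the stretch of the path in which the bonds change the electronic energy at B3LYP-D3(BJ)/def2-SVP in the gas phase is 11.3 kcal/mol above the minimum at the reactant end of the path, with C3-C7 at 2.25 Å (bond order 0.07), O6-H1 at 1.73 Å (0.10), C5-C7 at 1.62 Å (0.88), O1-H1 at 0.99 Å (0.77).

The next thing to look at is the top of the profile, with the same four bonds in view: on which oxygen is H1 held there, and how is C7 shared between C5 and C3? The optimised path shows that at 40% of that stretch the energy is 43.6 kcal/mol, with C3-C7 at 2.10 Å (bond order 0.33), O6-H1 at 1.07 Å (0.61), C5-C7 at 1.89 Å (0.48), O1-H1 at 1.50 Å (0.25).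

This point is the saddle point itself: the transition state comes at 40% of the stretch of the path in which the bonds change. Does that make it a reactant-like or a product-like structure? By the computed bond orders, judged by how far the bond changes have come, the transition state is central.

Now the question of sequence. For the two bonds to the hydrogen, along the path O1-H1 and O6-H1 change together. For the hydrogen transfer set against the new carbon-carbon bond, along the path O6-H1 changes before C3-C7. Is there any resting point between these events? The profile says that the path runs in one stage.

What remains is the height of the climb. The path's own level yields a barrier in electronic energy above the minimum at the reactant end of the path at B3LYP-D3(BJ)/def2-SVP in the gas phase that comes to 43.6 kcal/mol. A single-point energy on the same geometries yields a barrier in electronic energy above the minimum at the reactant end of the path at ωB97M-V/def2-TZVP//B3LYP-D3(BJ)/def2-SVP in the gas phase that comes to 46.5 kcal/mol.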